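`FC(F)C[C:2](CC(F)F)=[O+:8][O-:7].[OH2:4]>>FC(F)C[C:2](CC(F)F)([O:8][OH:7])[OH:4]`

`C[C:2](C)=[O+:8][O-:7].[OH2:4]>>C[C:2](C)([O:8][OH:7])[OH:4]`

Taken from left to right as drawn, the one reaction is an addition of the O-H bond of a single water or alcohol molecule across a carbonyl oxide, computed in the gas phase and so is the other.

One substitution, made identically on both arms, separates the two carbonyl oxides: the hydrogen member has a hydrogen at a given position on each of the two methyl groups bound to C2, and the difluoromethyl member has a difluoromethyl group at that position. In both members the left-hand side consists of two separate molecules, the carbonyl oxide and one water molecule. In the carbonyl oxide, C2 is doubly bonded to O8, which carries a positive formal charge, and O8 is joined to O7, which carries a negative one. The right-hand side is a single neutral molecule. Two bonds are new there: C2-O4, which joins the water oxygen to the carbonyl carbon, and O7-H4, which gives the terminal oxygen a hydrogen. One bond is gone, O4-H4. C2-O8 drops to a single bond. C2 now bears a hydroxyl group through O4 and a hydroperoxy group through O8. On both sides of the reaction, each difluoromethyl group is bonded to a carbon that is itself bonded to C2, and the carbon of the group stands two bonds from C2.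

What is compared throughout is the electronic reaction energy in the gas phase; lower means further towards the negative; at 1.0 kcal/mol or less apart, two reaction energies are too close to call; one definition serves both members: right-hand side less left-hand side, taken between the separate, relaxed molecules of the two sides; reactants and products keep the structures optimised at B3LYP-D3(BJ)/def2-SVP, at whichever level their energy is computed.

At B3LYP-D3(BJ)/def2-SVP, -50.0 kcal/mol is computed as the reaction energy of the difluoromethyl member, -44.1 kcal/mol as that of the hydrogen member: a difference of 5.9 kcal/mol, and the difluoromethyl member lies lower.

At ωB97M-V/def2-TZVP the reaction energy of the difluoromethyl member is -47.7 kcal/mol and that of the hydrogen member -42.4 kcal/mol; the difference comes to 5.3 kcal/mol, and the lower value belongs to the difluoromethyl member.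

On paper, the hydrogen member's reaction forwards and the difluoromethyl member's backwards add up to an exchange, whose energy is the hydrogen member's reaction energy less the difluoromethyl member's.

The shifts from B3LYP-D3(BJ)/def2-SVP to ωB97M-V/def2-TZVP are +2.3 kcal/mol (the difluoromethyl member) and +1.7 kcal/mol (the hydrogen member); that takes the difference from +5.9 kcal/mol to +5.3 kcal/mol: a change of 0.6 kcal/mol.

For this class the count runs over 132 pairs, which draw on 95 reactions: a reaction energy shifts by 1.4 kcal/mol in the median, a difference by 1.2 kcal/mol (sizes only); eight in ten differences change by 1.9 kcal/mol at most; ranking is possible at B3LYP-D3(BJ)/def2-SVP for 87 pairs: at ωB97M-V/def2-TZVP the ranking comes out the same in 73, opposite in 1, too close to call in 13; this pair was itself counted.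

If the pair is a new one of this class, carry the difference at B3LYP-D3(BJ)/def2-SVP over unchanged; eight times out of ten the difference at ωB97M-V/def2-TZVP lies within 1.9 kcal/mol of that; the ranking is kept in 73 of 87 ranked pairs; the 1.2 kcal/mol of a difference compares with 1.4 kcal/mol for a reaction energy on its own: larger, though not double; the 1.9 kcal/mol reflects how the differences scatter, not how accurate either level is.

Held against that rule, this pair's difference changes by 0.6 kcal/mol, within the rule's 1.9 kcal/mol; at B3LYP-D3(BJ)/def2-SVP as at ωB97M-V/def2-TZVP, the lower reaction energy belongs to the difluoromethyl member.

How often such an estimate holds was counted on some computed cases of the class; for further cases it may hold less often.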